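I need two new bonds in `C[Si](C)(C)O[C:6]1=[CH:2][CH:7]=[CH:8]C1.N#C[C:9]#[CH:5]>>C[Si](C)(C)O[C@:6]12C[C@H:8]([CH:7]=[CH:2]1)[CH:5]=[C:9]2C#N`: C6-C9 and C8-C5. No bond breaks outright. C6 carries the trimethylsilyloxy group, and C6 and C8 are the ends of the diene in the five-membered ring. C9 carries the cyano group and C5 carries a hydrogen. I walk through the rest of the bonds now. C6-C2 drops to a single bond. C7-C8 drops to a single bond. C2-C7 rises to a double bond. C9-C5 drops to a double bond. The methylene carbon of the old ring now bridges C6 and C8. The step drawn here, read from left to right, is a Diels-Alder reaction with an alkyne as the dienophile. At the saddle point the reacting atoms form a ring of six atoms.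

The saddle point and the minima on both sides were optimised at B3LYP-D3(BJ)/def2-SVP. Every other level is a single point on those structures. How high is the barrier at the geometry's own level? What is the reaction energy there? And how far do these two numbers differ from level to level?

The level is B3LYP-D3(BJ)/def2-SVP in the gas phase, the energies are given in electronic energy and a barrier is counted from the separated molecules, unless something else is named. I start from the geometry's own level, where the calculation has a 2.2 kcal/mol barrier at B3LYP-D3(BJ)/def2-SVP in the gas phase, in electronic energy, above the separated molecules. For the whole step I write down a -37.2 kcal/mol reaction energy at B3LYP-D3(BJ)/def2-SVP in the gas phase, in electronic energy, between the separate, relaxed molecules of the two sides. Those are my two reference values.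

I take one name at a time, beginning with the same name and basis set. What does that single point say? It brings an 11.7 kcal/mol barrier at B3LYP/def2-SVP//B3LYP-D3(BJ)/def2-SVP in the gas phase, in electronic energy, above the separated molecules. Going from B3LYP-D3(BJ)/def2-SVP to B3LYP/def2-SVP//B3LYP-D3(BJ)/def2-SVP, in electronic energy in the gas phase, raises the barrier, counted from the separated molecules, by 9.5 kcal/mol. For the whole step I note a -27.5 kcal/mol reaction energy at B3LYP/def2-SVP//B3LYP-D3(BJ)/def2-SVP in the gas phase, in electronic energy, between the separate, relaxed molecules of the two sides.

Now a pair: one name, two basis sets. I take them in turn. The opening member of the pair brings a 9.2 kcal/mol barrier at M06-2X/6-311+G(d,p)//B3LYP-D3(BJ)/def2-SVP in the gas phase, in electronic energy, above the separated molecules. Going from B3LYP-D3(BJ)/def2-SVP to M06-2X/6-311+G(d,p)//B3LYP-D3(BJ)/def2-SVP, in electronic energy in the gas phase, raises the barrier, counted from the separated molecules, by 7.0 kcal/mol. Beside that barrier I write a -37.1 kcal/mol reaction energy at M06-2X/6-311+G(d,p)//B3LYP-D3(BJ)/def2-SVP in the gas phase, in electronic energy, between the separate, relaxed molecules of the two sides. The other member has an 11.0 kcal/mol barrier at M06-2X/def2-TZVP//B3LYP-D3(BJ)/def2-SVP in the gas phase, in electronic energy, above the separated molecules. Going from B3LYP-D3(BJ)/def2-SVP to M06-2X/def2-TZVP//B3LYP-D3(BJ)/def2-SVP, in electronic energy in the gas phase, raises the barrier, counted from the separated molecules, by 8.8 kcal/mol. Its entry for the whole step is a -34.9 kcal/mol reaction energy at M06-2X/def2-TZVP//B3LYP-D3(BJ)/def2-SVP in the gas phase, in electronic energy, between the separate, relaxed molecules of the two sides.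

Two names remain, and they share a basis set. What do they say? The next single point has a 3.8 kcal/mol barrier at PBE0-D3(BJ)/def2-TZVP//B3LYP-D3(BJ)/def2-SVP in the gas phase, in electronic energy, above the separated molecules. Going from B3LYP-D3(BJ)/def2-SVP to PBE0-D3(BJ)/def2-TZVP//B3LYP-D3(BJ)/def2-SVP, in electronic energy in the gas phase, raises the barrier, counted from the separated molecules, by 1.6 kcal/mol. I note a -42.3 kcal/mol reaction energy at PBE0-D3(BJ)/def2-TZVP//B3LYP-D3(BJ)/def2-SVP in the gas phase, in electronic energy, between the separate, relaxed molecules of the two sides. Then the remaining name, with an 11.5 kcal/mol barrier at ωB97X-D/def2-TZVP//B3LYP-D3(BJ)/def2-SVP in the gas phase, in electronic energy, above the separated molecules. Going from B3LYP-D3(BJ)/def2-SVP to ωB97X-D/def2-TZVP//B3LYP-D3(BJ)/def2-SVP, in electronic energy in the gas phase, raises the barrier, counted from the separated molecules, by 9.3 kcal/mol. My list closes with a -37.6 kcal/mol reaction energy at ωB97X-D/def2-TZVP//B3LYP-D3(BJ)/def2-SVP in the gas phase, in electronic energy, between the separate, relaxed molecules of the two sides.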